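`[OH+]=C([C:5](Cl)=[CH2:6])/[CH:9]=[CH:3]/c1ccccc1`

The bonds to watch are C6-C3, C6-C5 and C9-C3, and you read them off the step as drawn: `[OH+]=C([C:5](Cl)=[CH2:6])/[CH:9]=[CH:3]/c1ccccc1>>OC1=[CH:9][C@@H:3](c2ccccc2)[CH2:6][C+:5]1Cl`. The step drawn here, read from left to right, is a Nazarov cyclisation.

What is the reactant? It is a cation, a ketone protonated on oxygen, so the positive charge is drawn on that oxygen, which carries one hydrogen and a double bond to its carbon. That oxygen-bearing carbon carries two arms. On one side stands C5, which bears a chlorine and is double-bonded to C6, a methylene end with two hydrogens. On the other side stands C9, with one hydrogen, double-bonded to C3, and C3 bears one hydrogen and a phenyl ring. That second double bond is drawn trans, with the phenyl ring and the oxygen-bearing carbon on opposite sides of it.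

Which atoms have to meet? The two outer ends of the arms, C6 and C3. C6-C3 forms. C6-C5 drops to a single bond, and C9-C3 drops to a single bond. So you count one bond that forms and none that breaks.

What is new in the product? It holds a five-membered ring of carbon atoms and is still a cation. The oxygen-bearing carbon now carries a hydroxyl group and shares a double bond with C9. C3 is now a stereocentre, with one hydrogen and the phenyl ring, and C6 has become a ring methylene group. The positive charge is drawn on C5, next to its chlorine.

Both barriers are electronic energies in the gas phase, counted from the reactant at its lowest located minimum, on geometries from B3LYP-D3(BJ)/def2-SVP. -0.8 kcal/mol: by so much this step's barrier moves from M06-2X/def2-TZVP, 22.0 kcal/mol, to ωB97M-V/def2-TZVP, 21.2 kcal/mol. Eight of ten of the 73 steps of its class computed alike show a move between -1.6 kcal/mol and -0.3 kcal/mol, with a median of -0.7 kcal/mol: this step lies inside that span. For a next step of this class computed alike: add the class's median to the barrier at M06-2X/def2-TZVP and allow for 0.9 kcal/mol: in eight of ten or more of these steps the sum lay that near the barrier at ωB97M-V/def2-TZVP. On this step itself 22.0 kcal/mol with the median added gives 21.3 kcal/mol, 0.1 kcal/mol from the 21.2 kcal/mol at ωB97M-V/def2-TZVP: within that allowance; taken as it is, the barrier at M06-2X/def2-TZVP misses that at ωB97M-V/def2-TZVP by 0.8 kcal/mol; this step is itself among the 73 steps counted.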